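`C[C@:8]1(C2CCC2)[CH:6]=[CH:5][CH2:1][S:4]1(=O)=O>>C/[C:8](C1CCC1)=[CH:6]\[CH:5]=[CH2:1].O=[S:4]=O`

`COc1ccc([C@:8]2(C)[CH:6]=[CH:5][CH2:1][S:4]2(=O)=O)cc1>>COc1ccc(/[C:8](C)=[CH:6]/[CH:5]=[CH2:1])cc1.O=[S:4]=O`

Read from left to right, both reactions drawn here are of one class: each is a cheletropic loss of sulfur dioxide from a 3-sulfolene to a diene.

One thing differs between the two drawings: the group on C8. The cyclobutyl member has a cyclobutyl ring there, bonded to C8 through one of its ring carbons. The 4-methoxyphenyl member has a benzene ring there, with the methoxy group para to the carbon bonded to C8. The rest of the drawing is shared. Each reactant is a five-membered ring of S4, C1, C5, C6 and C8: S4 carries two oxygens, C1 is a methylene, C5 and C6 are joined by the ring's double bond, and C8 is a stereocentre carrying a methyl group plus the varied group. Note to self: the varied group sits directly on a reacting atom, and C8 loses its bond to S4.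

In both members, C8-S4 and C1-S4 break, and S4 leaves the ring with its two oxygens. No bond forms between atoms that were apart in the reactant. In the carbon chain left behind, C6-C5 drops to a single bond, C8-C6 rises to a double bond, and C5-C1 rises to a double bond. The products are an open-chain diene running C8, C6, C5, C1, with the methyl group and the varied group both on C8 and a methylene end at C1, plus sulfur dioxide. C8 is no stereocentre in the diene.

At 1.0 kcal/mol or less a gap counts as too close to call; the barriers are told in electronic energy, all of them at B3LYP-D3(BJ)/def2-SVP; the energies in both media rest on the geometries optimised in the gas phase; the zero of both barriers is the reactant at its lowest located minimum.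

In the gas phase the calculation gives 20.5 kcal/mol for the cyclobutyl member and 17.2 kcal/mol for the 4-methoxyphenyl member; the gap is 3.3 kcal/mol, and the lower barrier is the 4-methoxyphenyl member's.

The barriers in a conductor-like polarizable continuum model of toluene are 21.2 kcal/mol for the cyclobutyl member and 17.7 kcal/mol for the 4-methoxyphenyl member: the two lie 3.5 kcal/mol apart, and the 4-methoxyphenyl member has the lower barrier.

The cyclobutyl member's barrier moves by +0.7 kcal/mol from the gas phase to the conductor-like model of toluene, the 4-methoxyphenyl member's by +0.5 kcal/mol; the 4-methoxyphenyl member's barrier less the cyclobutyl member's makes a gap of -3.3 kcal/mol before the change and of -3.5 kcal/mol after, a move of 0.2 kcal/mol.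

With 397 pairs of 293 reactions of this class counted, the same change of medium moves a barrier by 0.6 kcal/mol in the median and a pair's gap by 0.4 kcal/mol, sizes without sign; eight of ten gaps move by 0.8 kcal/mol or less; of the 225 pairs whose gap is called in the gas phase, the order is kept in the conductor-like model of toluene by 197, turned round by none and too close to call for 28; this pair is one of those counted.

Where a further pair of the class comes in, the gap in the conductor-like model of toluene is estimated as the gap in the gas phase, plus or minus 0.8 kcal/mol in eight cases of ten; a single barrier moves further, though by less than twice as much: 0.6 kcal/mol in the median against 0.4 kcal/mol; what is counted is how the change of medium carries through a pair, not the error of the continuum model.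

For this pair the gap's move is 0.2 kcal/mol: within the 0.8 kcal/mol of eight in ten; the order of the two holds, with the 4-methoxyphenyl member the lower in the gas phase as in the conductor-like model of toluene.

How often such an estimate holds was counted on some computed cases of the class; for further cases it may hold less often.

B3LYP-D3(BJ)/def2-SVP puts the gas-phase barriers too low: on the same geometries ωB97M-V/def2-TZVP gives 35.3 kcal/mol for the cyclobutyl member and 31.8 kcal/mol for the 4-methoxyphenyl member.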